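Two new bonds have to be made in `Cl[C:8]1=[CH:6]C[CH:4]=[CH:7]1.c1coc(C[CH:1]=[O:5])n1>>Cl[C:8]1=[CH:7][C@H:4]2C[C@@H:6]1[C@H:1](Cc1ncco1)[O:5]2`: C6-C1 and C4-O5. Nothing is drawn as breaking. C1-O5 drops to a single bond, C6-C8 drops to a single bond and C7-C4 drops to a single bond, while C8-C7 rises to a double bond. The chlorine stands on C8, which is bonded to both C6 and C7. C1 is the aldehyde carbon, and it bears a methylene group that carries a five-membered ring holding oxygen and nitrogen. In the product, C4 and C6 are joined by three bridges: the methylene carbon of the old ring, C7 and C8 with their double bond, and O5 and C1.

As drawn, from left to right, this step is a hetero-Diels-Alder reaction of a diene with a heterodienophile.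

At the saddle point the reacting atoms form a ring of six atoms, and the transition state is exo. The saddle point and the minima on both sides were optimised at B3LYP-D3(BJ)/def2-SVP, and every other level in this discussion is a single point on those geometries. Two questions stay open. What does a change of level do to the barrier of this one step, and how high is that barrier at each level? And what becomes of the reaction energy? The level is B3LYP-D3(BJ)/def2-SVP in the gas phase, the energies are given in electronic energy and a barrier is counted from the separated molecules, unless something else is named.

The shifts come before the barriers, and each one starts from the level of the geometry. For the first of the four other levels, in electronic energy in the gas phase, the change from B3LYP-D3(BJ)/def2-SVP to B3LYP/def2-SVP//B3LYP-D3(BJ)/def2-SVP raises the barrier, counted from the separated molecules, by 8.2 kcal/mol. Next in turn, in electronic energy in the gas phase, the change from B3LYP-D3(BJ)/def2-SVP to B3LYP-D3(BJ)/def2-TZVP//B3LYP-D3(BJ)/def2-SVP raises the barrier, counted from the separated molecules, by 3.9 kcal/mol. With the third single point, in electronic energy in the gas phase, the change from B3LYP-D3(BJ)/def2-SVP to ωB97X-D/def2-SVP//B3LYP-D3(BJ)/def2-SVP raises the barrier, counted from the separated molecules, by 3.0 kcal/mol. For the fourth, in electronic energy in the gas phase, the change from B3LYP-D3(BJ)/def2-SVP to ωB97X-D/6-311+G(d,p)//B3LYP-D3(BJ)/def2-SVP raises the barrier, counted from the separated molecules, by 4.5 kcal/mol.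

How high, then, is the saddle point itself? The calculation opens with a barrier of 13.3 kcal/mol in electronic energy above the separated molecules at B3LYP-D3(BJ)/def2-SVP in the gas phase. Next in the same order stands a barrier of 21.5 kcal/mol in electronic energy above the separated molecules at B3LYP/def2-SVP//B3LYP-D3(BJ)/def2-SVP in the gas phase. The second single point yields a barrier of 17.2 kcal/mol in electronic energy above the separated molecules at B3LYP-D3(BJ)/def2-TZVP//B3LYP-D3(BJ)/def2-SVP in the gas phase. The third returns a barrier of 16.3 kcal/mol in electronic energy above the separated molecules at ωB97X-D/def2-SVP//B3LYP-D3(BJ)/def2-SVP in the gas phase. The fourth comes out with a barrier of 17.8 kcal/mol in electronic energy above the separated molecules at ωB97X-D/6-311+G(d,p)//B3LYP-D3(BJ)/def2-SVP in the gas phase.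

Now the reaction energies, taken in the same order of levels. For the two ends of this step, the optimised structures have a -12.5 kcal/mol reaction energy in electronic energy between the separate, relaxed molecules of the two sides at B3LYP-D3(BJ)/def2-SVP in the gas phase. Beside it stands a -5.0 kcal/mol reaction energy in electronic energy between the separate, relaxed molecules of the two sides at B3LYP/def2-SVP//B3LYP-D3(BJ)/def2-SVP in the gas phase. The second single point yields a -6.3 kcal/mol reaction energy in electronic energy between the separate, relaxed molecules of the two sides at B3LYP-D3(BJ)/def2-TZVP//B3LYP-D3(BJ)/def2-SVP in the gas phase. The third returns a -17.0 kcal/mol reaction energy in electronic energy between the separate, relaxed molecules of the two sides at ωB97X-D/def2-SVP//B3LYP-D3(BJ)/def2-SVP in the gas phase. The fourth comes out with a -13.0 kcal/mol reaction energy in electronic energy between the separate, relaxed molecules of the two sides at ωB97X-D/6-311+G(d,p)//B3LYP-D3(BJ)/def2-SVP in the gas phase.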